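`[H]/N=[C:9](\N)[NH:6]/[C:4](C)=[N:2]/C`

Four atoms, N2, C4, N6 and C9, form the ring of the reacting atoms at the saddle point of this step, which is drawn as `[H]/N=[C:9](\N)[NH:6]/[C:4](C)=[N:2]/C>>[H]/N=[C:9](\N)[N:2](C)/[C:4](C)=[N:6]/[H]`. A class here gathers steps in which the same bonds change; in this step a carbon-nitrogen bond forms, a carbon-nitrogen bond breaks, a carbon-nitrogen single bond becomes a double bond and a carbon-nitrogen double bond becomes a single bond; its fellow members are steps that start from one molecule, from a public data set, recomputed here. Of a structure only the changing bonds, and which of them have an atom in common, decide on membership; 9 non-hydrogen atoms is the largest member's size. The reactant is one open-chain molecule in which N6, bearing one hydrogen, links two carbon atoms. C9 carries an amino group and an imino group whose nitrogen bears a hydrogen, and a single bond joins it to N6. C4 carries a methyl group, with a single bond to N6 and a double bond to N2. N2 carries a further methyl group and has no other neighbour in the reactant. The new bond N2-C9 forms between this nitrogen and the carbon that carries the amino and imino groups. C9-N6 breaks in the same step. C4-N6 rises to a double bond, and N2-C4 drops to a single bond. The product is new in two ways: N2 bears three carbon atoms, namely its methyl carbon, C4 and C9, and N6 is an imino nitrogen with one hydrogen and C4 as its only other neighbour. B3LYP-D3(BJ)/def2-SVP, gas phase, for energies, geometries and harmonic frequencies alike; in this class one molecule passes through the saddle point, and both barriers count from the minimum at the reactant end of the path. Zero-point energy is what a molecule's vibrations keep at absolute zero; a barrier takes in its change from starting point to saddle point. This step's barrier is 60.6 kcal/mol in electronic energy and 58.0 kcal/mol with zero-point energy: a correction of -2.6 kcal/mol. Counted over 76 of the class's steps, the correction has a median of -2.2 kcal/mol; the middle four fifths reach from -3.1 kcal/mol to -1.5 kcal/mol; the step told here lies inside that range. An estimate for a further step of the class: its electronic barrier with 2.2 kcal/mol taken off, give or take 0.9 kcal/mol; at least four counted steps in five bear that out. Applied here the rule yields 58.4 kcal/mol, the calculation 58.0 kcal/mol; that leaves 0.4 kcal/mol, which is inside the margin.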